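A: The forecaster thought first of a three-membered ring that should want to open. The reactant is `[H]/N=[C:9]1\C(C(C)(C)C)[N:5]1[CH3:4]`: N5 sits in the ring with C9, C9 carries an exocyclic imine, and N5 carries the methyl group whose carbon is C4.

B: And the product?

A: It is `[H]/N=[CH:9]/C([N:5]=[CH2:4])C(C)(C)C`. Between the two drawings N5-C9 breaks, C4-H4 breaks, C9-H4 forms, and C4-N5 rises to a double bond. The reacting atoms H4, C4, N5 and C9 make a ring of four atoms at the transition state.

B: What did the forecaster make of that small ring?

A: The forecaster reasoned that a hydrogen handed across a single nitrogen would need a bent arrangement with poor overlap. It reasoned that this should make the barrier large, even though opening the ring should help.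

B: Did it see anything that would ease the shift?

A: The forecaster argued that the exocyclic imine should make C9 a willing receiver of a hydride-like hydrogen. It thought that the lone pair on N5 could feed the new double bond to C4. The tert-butyl group was expected to be a spectator.

B: And the position of the saddle point?

A: The forecaster expected heat to be released, which it thought would pull the transition state toward the reactant side. It judged that the difficulty of the four-centre shift should offset this, so that a central transition state was expected. The hydrogen was expected to be about equally shared, with the old bond to C4 stretched and the new bond to C9 expected to be somewhat the longer of the two.

B: Good. What does the geometry look like?

A: The calculation gives lengths of 1.27 Å for C4-H4 and 2.38 Å for N5-C9 and 1.61 Å for C9-H4 at the transition state.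

B: I want bond orders beside those lengths. In what scheme?

A: A word on that: bond orders are Wiberg bond orders in the IAO basis and charges are IAO charges, at B3LYP-D3(BJ)/def2-SVP on the data set's geometries. The calculation gives C4-H4 with a bond order of 0.60 at the transition state and C9-H4 with a bond order of 0.32.

B: And the ring bond?

A: The comparison with the old bond to hydrogen: the bond order of N5-C9 at the transition state, 0.23, is smaller than that of C4-H4, 0.60. The imine in the making shows C4-N5 with a bond order of 1.31 at the transition state.

B: How far has each bond come, as a share of its own change?

A: For the two bonds to hydrogen: C4-H4 stands at 37% of its change in bond order, and C9-H4 stands at 34% of its change in bond order. For the ring bond: N5-C9 stands at 82% of its change in bond order.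

B: So how do they stand against one another?

A: C4-H4 and C9-H4 are about equally far along at the transition state, and at the transition state, N5-C9 is further along than C9-H4. Over all three: on average the three forming and breaking bonds stand at 51% of their change in bond order at the transition state.

B: Was the hydrogen hydride-like in charge?

A: The calculation puts 0.10 e on H4 and 0.07 e on C9. By this measure the guess of a hydride-like hydrogen does not hold: H4 is slightly positive. Its other two ring partners carry -0.31 e on N5 and -0.22 e on C4.

B: Now the energies. What is the convention?

A: For what comes next, unless something else is named, an energy here is an electronic energy at B3LYP-D3/TZVP in the gas phase, and a barrier is counted from the reactant as the data set optimised it on its own. The RGD1 data set gives the energies, at B3LYP-D3/TZVP; ours, on the set's geometries, are the bond orders and charges, at B3LYP-D3(BJ)/def2-SVP; the set assigned the saddle point to this reaction with a trained classifier, and it reports no path followed from it at a DFT level. The data set lists this step in the opposite direction: the side told here as the reactant is the one that it lists as the product, and the barrier told here is counted from the data set's own energies of the saddle point and of that side.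

B: How high is it?

A: The calculation gives a barrier of 51.6 kcal/mol in electronic energy at B3LYP-D3/TZVP in the gas phase (above the reactant as the data set optimised it on its own).

B: And the balance between the two sides?

A: The calculation gives a reaction energy of -14.1 kcal/mol in electronic energy at B3LYP-D3/TZVP in the gas phase (between the molecules of the two sides, each as the data set optimised it on its own). For the way back it gives a 65.7 kcal/mol reverse barrier in electronic energy at B3LYP-D3/TZVP in the gas phase (above the product as the data set optimised it on its own).

B: Then item by item. The barrier?

A: On the barrier: the blind forecast of 55.0 kcal/mol for the barrier in electronic energy at B3LYP-D3/TZVP in the gas phase (above the reactant as the data set optimised it on its own) came out 3.4 kcal/mol too high.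

B: The position of the saddle point?

A: On that: the blind forecast that the transition state would be central holds: the saddle point is central.

B: The breaking bond to hydrogen?

A: On C4-H4: the blind forecast of 1.35 Å for C4-H4 at the transition state came out 0.08 Å too long, which counts as a hit.

B: And the forming one?

A: On C9-H4: the forecast of 1.45 Å for C9-H4 came out 0.16 Å too short.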